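Bonds first. I read them off `CC(C)(C)[C:6]1=[C:1](Cl)[CH2:4][S:8](=O)(=O)[CH2:2]1>>CC(C)(C)[C:6]([C:1](Cl)=[CH2:4])=[CH2:2].O=[S:8]=O`. C4-S8 breaks. C2-S8 breaks. C4-C1 rises to a double bond. C6-C2 rises to a double bond. C1-C6 drops to a single bond.

Now the drawn ring. It has five atoms: C6, C1, C4, S8 and C2. Chlorine stands on C1, and the tert-butyl group stands on C6. S8 carries two oxygens and leaves with them. The step drawn here, read from left to right, is a cheletropic loss of sulfur dioxide from a 3-sulfolene to a diene.

I have one saddle point to work with. It and the minima on both sides were optimised at B3LYP-D3(BJ)/def2-SVP. Each other level is a single point on those geometries. So what is open? How high is the barrier at each level? What does each level give for the two sides of the step? How far does each single point stand from the geometry's own level?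

I need a convention before any energy. Energies are given in electronic energy at B3LYP-D3(BJ)/def2-SVP in the gas phase, unless something else is named, and a barrier is counted from the reactant at its lowest located minimum.

I start at the geometry's own level, where the step has a barrier of 21.9 kcal/mol in electronic energy above the reactant at its lowest located minimum at B3LYP-D3(BJ)/def2-SVP in the gas phase. Next I take the single point that changes the basis set alone, and it gives a barrier of 25.5 kcal/mol in electronic energy above the reactant at its lowest located minimum at B3LYP-D3(BJ)/6-31G(d)//B3LYP-D3(BJ)/def2-SVP in the gas phase. The single point that changes both functional and basis set gives a barrier of 33.1 kcal/mol in electronic energy above the reactant at its lowest located minimum at ωB97X-D/6-311+G(d,p)//B3LYP-D3(BJ)/def2-SVP in the gas phase.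

Now the two ends of the step, the reactant on one side and the diene with sulfur dioxide on the other. I begin again at the geometry's own level, with a reaction energy in electronic energy between the separate, relaxed molecules of the two sides at B3LYP-D3(BJ)/def2-SVP in the gas phase that comes to 9.7 kcal/mol. The basis set change brings a reaction energy in electronic energy between the separate, relaxed molecules of the two sides at B3LYP-D3(BJ)/6-31G(d)//B3LYP-D3(BJ)/def2-SVP in the gas phase that comes to 13.6 kcal/mol. The change of both brings a reaction energy in electronic energy between the separate, relaxed molecules of the two sides at ωB97X-D/6-311+G(d,p)//B3LYP-D3(BJ)/def2-SVP in the gas phase that comes to 13.7 kcal/mol.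

Back to the barrier, and to the gap from the geometry's own level, in the same order. Going from B3LYP-D3(BJ)/def2-SVP to B3LYP-D3(BJ)/6-31G(d)//B3LYP-D3(BJ)/def2-SVP, in electronic energy in the gas phase, raises the barrier, counted from the reactant at its lowest located minimum, by 3.6 kcal/mol. For the remaining single point, going from B3LYP-D3(BJ)/def2-SVP to ωB97X-D/6-311+G(d,p)//B3LYP-D3(BJ)/def2-SVP, in electronic energy in the gas phase, raises the barrier, counted from the reactant at its lowest located minimum, by 11.2 kcal/mol.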